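Can you walk me through what happens when these two molecules meet, `COC(=O)[N-:4]/[N+:6](C)=[N:2]/C.C[C:8]#[C:3]CC#N>>COC(=O)[N:4]1[N:6](C)[N:2](C)[C:3](CC#N)=[C:8]1C`, and how high the barrier is?

Let us start where a forecaster who saw only the structures started. On seeing them the forecaster thought that the dipole would be reactive and poorly stabilized. It reasoned that a cationic central nitrogen and an anionic end only partly eased by the ester would make it so.

The step drawn here, read from left to right, is a 1,3-dipolar cycloaddition of an azimine to an alkyne.

Partner A is `C/[N:2]=[N+:6](\C)[N-:4]C(=O)OC`, which bears N2, N4 and N6, and partner B is `C[C:8]#[C:3]CC#N`, which bears C3 and C8. Read the drawing atom by atom. N6 is the central, cationic nitrogen and carries a methyl group. N4 is the anionic end and carries the ester group, and N2 carries a methyl group. On the alkyne, C3 bears the cyanomethyl group and C8 bears a methyl group. N2-C3 and N4-C8 form, so a five-membered ring closes through N2, N6, N4, C8 and C3, and N2-N6 drops to a single bond and C3-C8 to a double bond.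

The forecaster reasoned that the methylene would insulate the cyano group from the triple bond. It judged the alkyne weakly activated. The forecaster judged the barrier by setting the reactive dipole against that alkyne. The forecaster reasoned that the anionic N4 would draw closer to C8 than N2 would to C3. It expected N4-C8 to be slightly shorter than N2-C3 at the transition state. It expected only a slight gap since neither alkyne end should be strongly polarized. It reasoned that a strongly exergonic step should still have a central transition state.

Now to the calculation. The level is ωB97M-V/def2-TZVP//B3LYP-D3(BJ)/def2-SVP in the gas phase and the energies are given in free energy (low modes after Grimme, 1 atm), unless something else is named; a barrier is counted from the complex of the two partners. The saddle point has a single imaginary frequency of 328i cm-1, and the path runs in one stage. From the separated molecules, the calculation gives a barrier of 6.5 kcal/mol in electronic energy above the separated molecules at B3LYP-D3(BJ)/def2-SVP in the gas phase. Measured from the complex, the same saddle point carries a barrier of 28.0 kcal/mol in free energy (low modes after Grimme, 1 atm) above the complex of the two partners at ωB97M-V/def2-TZVP//B3LYP-D3(BJ)/def2-SVP in the gas phase. The blind forecast of 23.0 kcal/mol for the barrier in free energy (low modes after Grimme, 1 atm) above the complex of the two partners at ωB97M-V/def2-TZVP//B3LYP-D3(BJ)/def2-SVP in the gas phase came out 5.0 kcal/mol too low.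

What do the two molecules pay to reach that point? The electronic distortion energy of partner A at B3LYP-D3(BJ)/def2-SVP in the gas phase, 7.7 kcal/mol, is smaller than that of partner B, 15.6 kcal/mol. Against this stands an electronic interaction energy of -16.7 kcal/mol between the two distorted partners at the transition state at B3LYP-D3(BJ)/def2-SVP in the gas phase. The path ends with a -40.0 kcal/mol reaction energy in free energy (low modes after Grimme, 1 atm) between the minima at the two ends of the path at ωB97M-V/def2-TZVP//B3LYP-D3(BJ)/def2-SVP in the gas phase.

Next, the geometry of the two forming bonds. The optimised structure has N2-C3 measuring 2.14 Å at the transition state. The forecast of 2.27 Å for N2-C3 came out 0.13 Å too long, which counts as a hit. Its partner in the ring closure shows N4-C8 measuring 2.17 Å. The forecast of 2.15 Å for N4-C8 came out 0.02 Å too short, which counts as a hit. In the finished ring the calculation has N2-C3 measuring 1.41 Å at the product end of the path and N4-C8 measuring 1.45 Å.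

How far have the bonds come at the saddle point? By bond order is meant the Wiberg bond order in the IAO basis, by charge the IAO charge, at B3LYP-D3(BJ)/def2-SVP. The structure carries N2-C3 with a bond order of 0.35 at the transition state and N4-C8 with a bond order of 0.30. Beside them stand N2-N6 with a bond order of 1.37 and C3-C8 with a bond order of 2.38. On average the two forming bonds stand at 31% of their change in bond order, and N2-C3 and N4-C8 are about equally far along at the transition state. As for the look of the transition state, the blind forecast that the transition state would be central does not hold: this is an early transition state.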